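The starting ketone is `C[C@@H:5]1[C:8](=O)[CH:7]=[C:2]1C1CC1`, a cyclobutenone: a four-membered ring holding one carbonyl group and one ring alkene. C5 carries a methyl group and one hydrogen. C8 is the carbonyl carbon, and it is bonded to both C5 and C7. C2 carries the cyclopropyl group, is double-bonded to C7 and closes the ring through its bond to C5. The methyl group and the cyclopropyl group therefore sit on neighbouring ring carbons, and both of those carbons matter here.

The drawn change is a ring opening, and one bond breaks: C8-C5. In the same step, C2-C5 rises to a double bond, C8-C7 rises to a double bond and C7-C2 drops to a single bond. C8 ends up as the central carbon of a ketene. One way of drawing this is `C[C@@H:5]1[C:8](=O)[CH:7]=[C:2]1C1CC1>>C/[CH:5]=[C:2](/C1CC1)[CH:7]=[C:8]=O`, the Z-alkene path. The other is `C[C@@H:5]1[C:8](=O)[CH:7]=[C:2]1C1CC1>>C/[CH:5]=[C:2](\C1CC1)[CH:7]=[C:8]=O`, the E-alkene path.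

The drawn bond changes are identical for both routes, and the fork lies in the arrangement around the new alkene. C5 brings its methyl group and hydrogen to that alkene. C2 brings its cyclopropyl group and the arm leading to the ketene. Two routes, then, with two names. How stretched is the breaking bond at each saddle point? How high is each barrier from the shared reactant? And what tells the two transition states apart?

Start with the breaking bond. The optimised saddle point on the first route has a C8-C5 distance of 2.10 Å at the Z-alkene transition state. The second route has a C8-C5 distance of 2.09 Å at the E-alkene transition state.

Now to the energies, and what follows is electronic energy at ωB97M-V/def2-TZVP on geometries from B3LYP-D3(BJ)/def2-SVP in the gas phase, with each barrier counted from the reactant at its lowest located minimum, wherever nothing else is named. Both barriers start from the one reactant, and the comparison runs from the E-alkene route to the Z-alkene route. Going from the E-alkene path to the Z-alkene path raises the barrier in electronic energy above the reactant at its lowest located minimum at ωB97M-V/def2-TZVP//B3LYP-D3(BJ)/def2-SVP in the gas phase by 3.9 kcal/mol, from 28.1 kcal/mol to 32.0 kcal/mol. On these two barriers, the E-alkene path is favoured over the Z-alkene path, of the paths computed.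

What about the two transition states themselves? For any talk of bond progress, bond orders are Wiberg bond orders in the IAO basis, at B3LYP-D3(BJ)/def2-SVP. Where along the path does each saddle point stand? In the calculation, the transition state is central in both paths. Does the breaking bond tell them apart? C8-C5 at the E-alkene transition state, 2.09 Å, and that bond at the Z-alkene transition state, 2.10 Å, are about the same.

Then the products. The Z-alkene route comes to a reaction energy of 1.4 kcal/mol in electronic energy between the reactant and the product, each at its lowest located minimum at ωB97M-V/def2-TZVP//B3LYP-D3(BJ)/def2-SVP in the gas phase on the Z-alkene path. The E-alkene route comes to a reaction energy of 2.4 kcal/mol in electronic energy between the reactant and the product, each at its lowest located minimum at ωB97M-V/def2-TZVP//B3LYP-D3(BJ)/def2-SVP in the gas phase on the E-alkene path.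

A second pair of barriers completes the comparison, and the barrier in electronic energy above the reactant at its lowest located minimum at B3LYP-D3(BJ)/def2-SVP in the gas phase on the Z-alkene path, 29.4 kcal/mol, is higher than that on the E-alkene path, 25.4 kcal/mol.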